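`[Pd+:4]<-1([CH2:6][CH2:1]c2ncc(N3CCN(C(=O)Nc4sc(cn4)C#N)CC3)cc2Cl)<-[P:3](c2ccccc2)(c2ccccc2)CCC[P:5]1(c1ccccc1)c1ccccc1`

The bonds that form and break in this step all meet at H1: `[Pd+:4]<-1([CH2:6][CH2:1]c2ncc(N3CCN(C(=O)Nc4sc(cn4)C#N)CC3)cc2Cl)<-[P:3](c2ccccc2)(c2ccccc2)CCC[P:5]1(c1ccccc1)c1ccccc1>>[PdH+:4]<-1<-2(<-[CH:1](=[CH2:6]2)c2c(cc(cn2)N2CCN(CC2)C(Nc2ncc(s2)C#N)=O)Cl)<-[P:5](c2ccccc2)(CCC[P:3]1(c1ccccc1)c1ccccc1)c1ccccc1`. In the drawing Pd4-H1 forms while C1-H1 breaks; C1 joins Pd4 as part of the bound alkene. The change drawn is a beta-hydride elimination at cationic palladium. The alkyl chain sits on Pd4 through C6, and C1 is the next carbon along, bearing a pyridine ring. Geometries and energies were obtained with OrbMol v2, which is a neural network potential. On that ring, the chlorine sits on the carbon next to the one that bears C1, and the ring nitrogen lies on the other side of that same carbon. Further round the ring stands a piperazine, whose far nitrogen leads through a urea to a thiazole carrying a nitrile.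

Seen from the metal, the start shows C6, P3 and P5 as its drawn neighbours, and each phosphorus carries a pair of phenyl rings. The ligands on Pd4 at the start include bis(diphenylphosphino)propane. A chain of methylene groups ties P3 to P5, completing a chelate ring with Pd4. At the end, the same metal holds H1 as a hydride, the alkene through C6 and C1 together, and both phosphorus atoms. Arrows mark atoms through which ligands lend electrons to the metal, and arrows from neighbouring carbons stand together for one side-on hold.

What holds H1 before it moves? At the start H1 and C1 are held by Pd4 in an agostic contact, which the drawing leaves out. Which atoms face each other across the metal? On Pd4, C6 lies opposite P3 at the start and the former H1 opposite P5 at the end, and no rearranged form was examined. What charge does the ion carry, and what stands beside it? The system holds a single positive charge in all, with no counterion.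

How far has H1 travelled by the saddle point? Before the step C1-H1 is 1.19 Å, at the transition state 1.68 Å. At the saddle point Pd4-H1 is 1.59 Å, after the step 1.56 Å. Before the step Pd4-C1 is 2.34 Å, at the saddle point 2.27 Å. What happens to the chain that turns into the alkene? Pd4-C6 passes from 2.02 Å through 2.14 Å in the transition structure to 2.29 Å. C6-C1 runs from 1.50 Å through 1.41 Å in the transition state to 1.36 Å. How does the chelate respond at each phosphorus? Before the step Pd4-P5 is 2.25 Å, at the saddle point 2.33 Å, after the step 2.37 Å. At the saddle point Pd4-P3 stands at 2.29 Å; it is 2.35 Å before the step and 2.24 Å after the step. The angle C6-Pd4-P5 reads 92° in the transition state, against 93° before the step and 86° after the step.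

What does the passage cost, and on what footing? OrbMol v2 was fitted to ωB97M-V/def2-TZVPD; a small network taught at that level on similar steps corrected its electronic energies. The figures that follow keep one convention throughout. Barriers count from the starting minimum, as gas-phase electronic energy, unless noted. The step takes a climb of 5.2 kcal/mol in electronic energy to the saddle point, and it carries a barrier of 3.6 kcal/mol in free energy (298 K, one atmosphere, low modes after Grimme). The barrier rests on one starting conformer. The second minimum sits 2.8 kcal/mol above the first in electronic energy. In free energy at 298 K, end minus start is 2.1 kcal/mol. One barrier of the step, forward or back, lies near the method's error. Zero-point energy is left out of the electronic energies, and a hydrogen moves in this step. The correction enters the electronic energy only, and the thermal terms are the potential's own. This account stays with the single step drawn at the top. The other steps of the cycle were not computed.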